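Which bonds have to be made here, and which have to be broken? You read the reaction as drawn, from left to right: `N#Cc1ccc(-c2ccc([C:5]3=[CH:1][C:4](=[O:7])[C:8](=[O:10])[O:6]3)cc2)cc1>>N#Cc1ccc(-c2ccc([C:5]([CH:1]=[C:4]=[O:7])=[O:6])cc2)cc1.[C-:8]#[O+:10]`. Two bonds have to break, O6-C8 and C8-C4, and both of them end at C8. No new bond joins two atoms that were apart. What you get in place of the two lost bonds is a change of bond type among atoms that are already bonded.

Now look at the left side. C5, C1, C4, C8 and O6 make a five-membered ring. C5 and C1 are joined by the ring's double bond, O7 is the carbonyl oxygen on C4, and O10 is the carbonyl oxygen on C8. C8 also carries the ring oxygen O6, so C8 is a lactone carbonyl carbon with the ketone carbon C4 right beside it.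

What becomes of C8? Cut O6-C8 and C8-C4 and it leaves with O10 as carbon monoxide, a molecule of two atoms, in which C8-O10 rises to a triple bond. The ring is gone.

And what stays behind? You have an open chain of O6, C5, C1, C4 and O7. O6 held two single bonds on the left, and on the right its one partner is C5, so O6-C5 rises to a double bond. C1-C5 drops to a single bond, and C4-C1 rises to a double bond. C4 now has C1 and O7 as its two partners, so the chain ends in a ketene, and C5 is a ketone carbon. C1 keeps its one hydrogen.

Does anything change in the aryl unit on C5? Nothing does: the two six-membered aryl rings, joined para to para, and the cyano group on the outer ring appear unchanged on the right.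

All of this belongs to one step. How high is its barrier?

Energies are electronic, at B3LYP-D3(BJ)/def2-SVP; the barrier is counted from the minimum at the reactant end of the path; each number in a solvent rests on single points at the gas-phase geometries and is set against the gas phase; 0.5 kcal/mol or less counts as about the same. For this step the calculation finds a barrier of 28.2 kcal/mol in the gas phase. With the conductor-like model, acetonitrile raises the barrier by 3.7 kcal/mol; toluene raises it by 2.0 kcal/mol. With SMD, acetonitrile raises the barrier by 5.0 kcal/mol; toluene raises it by 3.2 kcal/mol. For acetonitrile SMD leaves the barrier 1.3 kcal/mol above the conductor-like model's, the larger of the two gaps between the models. Charges are IAO charges. The labelled atoms are the ring atoms C5, C1, C4, C8 and O6 of the left side, with the carbonyl oxygens O7 on C4 and O10 on C8: O6-C8 and C8-C4 break, O6-C5 and C4-C1 rise to double bonds, C1-C5 drops to a single bond, C8-O10 rises to a triple bond, and C4-O7 is drawn double on both sides. Signs aside, the labelled atoms bear about as much charge at the transition state as at the reactant end of the path. Of every 100 steps computed alike whose labelled atoms bear about as much charge, signs aside, at the transition state, acetonitrile in the conductor-like model lowers the barrier in 47, leaves it about the same in 35 and raises it in 18: this step is one of the 18 with the higher barrier; in SMD acetonitrile raises this step's barrier.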